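`COc1cccc(/[C:7](C)=[S+:1]/[O-:8])c1.FC(F)(F)[C:6]#[CH:4]>>COc1cccc([C@@:7]2(C)[S:1][O:8][CH:4]=[C:6]2C(F)(F)F)c1`

`C/[C:7](C1CCCC1)=[S+:1]\[O-:8].FC(F)(F)[C:6]#[CH:4]>>C[C@:7]1(C2CCCC2)[S:1][O:8][CH:4]=[C:6]1C(F)(F)F`

The two reactions shown share their class: either one, taken from left to right as drawn, is a 1,3-dipolar cycloaddition of a sulfine (a thiocarbonyl oxide) to an alkyne.

The single change between the two structures is the group on C7: 3-methoxyphenyl in the 3-methoxyphenyl member, cyclopentyl in the cyclopentyl member. On the left-hand side of each reaction stand two molecules. One is a sulfine, in which C7 carries a methyl group and the varied group and is double-bonded to S1; S1 bears a formal positive charge and is bonded to O8, which bears a formal negative charge. The other is the alkyne, with a triple bond between C6 and C4; C6 carries a trifluoromethyl group and C4 a hydrogen. On the right-hand side stands one uncharged molecule with a five-membered ring of C7, S1, O8, C4 and C6. The bond changes are the same in both members. C7-C6 forms and O8-C4 forms. C7-S1 drops to a single bond, and C6-C4 drops from a triple to a double bond. In both members the changed group stands directly on C7, an atom whose bonds change, on both sides of the reaction. It is attached there through one of its ring carbons. The methoxy group of the 3-methoxyphenyl member stands on the aromatic ring, meta to the bond to C7, away from the atoms whose bonds change.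

The four reaction energies are computed at B3LYP-D3(BJ)/def2-SVP for the gas phase; neither kind of energy has structures of its own: structures and harmonic frequencies are those of B3LYP-D3(BJ)/def2-SVP; for both members the reaction energy is taken between the separate, relaxed molecules of the two sides, right-hand side less left-hand side; lower means more negative or less positive, and a lower member is named only where the two differ by more than 1.0 kcal/mol; in the free energies the temperature is 298.15 K and each molecule is an ideal gas at 1 atm; two molecules end as one in both reactions: translation and rotation are given up for vibration, a loss of entropy that the free energy counts and the electronic energy does not.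

In electronic energy the reaction energy of the 3-methoxyphenyl member is -64.9 kcal/mol and that of the cyclopentyl member -71.9 kcal/mol, so that the cyclopentyl member lies 7.0 kcal/mol lower.

The reaction energies in free energy are -48.2 kcal/mol (the 3-methoxyphenyl member) and -53.6 kcal/mol (the cyclopentyl member); the cyclopentyl member's reaction energy is the lower of the two, by 5.4 kcal/mol.

The difference, the cyclopentyl member's reaction energy less the 3-methoxyphenyl member's, is itself a reaction energy: that of a formal exchange, the cyclopentyl member's reaction run forwards and the 3-methoxyphenyl member's run backwards.

Between electronic energy and free energy the shifts in reaction energy are +16.7 kcal/mol for the 3-methoxyphenyl member, +18.3 kcal/mol for the cyclopentyl member; the difference reads -7.0 kcal/mol in electronic energy and -5.4 kcal/mol in free energy and so changes by 1.6 kcal/mol.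

The count for this class covers 566 pairs built from 461 reactions: this change of the kind of energy shifts a reaction energy by 17.2 kcal/mol and the difference within a pair by 0.6 kcal/mol, median sizes; in eight pairs out of ten the difference changes by at most 1.0 kcal/mol; 435 pairs can be ranked in electronic energy, and in free energy the ranking is unchanged in 403, reversed in none and lost, as too close, in 32; that count includes this pair.

For a pair of the class that was not counted, estimate the difference in free energy by the one in electronic energy; eight times out of ten the two lie within 1.0 kcal/mol; in 403 of the 435 ranked pairs the lower member stays the same; one reaction energy alone shifts by 17.2 kcal/mol in the median, at least double the 0.6 kcal/mol of a difference; the accuracy of the harmonic treatment is not what these counts test.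

This pair: a change of 1.6 kcal/mol in the difference, outside the 1.0 kcal/mol that covers eight pairs in ten; and the cyclopentyl member keeps the lower reaction energy from electronic energy to free energy.

How often such an estimate holds was counted on some computed cases of the class; for further cases it may hold less often.

The def2-SVP basis is too small for the bonds of oxidised sulfur. With the geometries unchanged, a better level, ωB97M-V/def2-TZVP, gives electronic reaction energies of -54.4 kcal/mol for the 3-methoxyphenyl member and -59.2 kcal/mol for the cyclopentyl member.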